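`COC(=O)C[N+:3](=[CH2:5])[O-:2].C[C:4]#[CH:7]`

Question: how does the group on N3 of a methylene nitrone change the barrier of its ring closure with propyne, and which other computed quantity goes along with that barrier?

Every member has the same reacting core. N3 bears the formal positive charge and is bonded to the formally negative O2, to the methylene carbon C5 and to one further group. O2 carries no substituent, and C5 carries two hydrogens. The partner in all five members is `[CH:7]#[C:4]C`, whose C4 bears the methyl group and whose C7 bears a hydrogen. The group that varies therefore stands on neither of the two nitrone atoms that take up a new bond. It sits on N3, next to both of them.

For the (methoxycarbonyl)methyl member the whole change is `COC(=O)C[N+:3](=[CH2:5])[O-:2].C[C:4]#[CH:7]>>COC(=O)C[N:3]1[CH2:5][C:4](C)=[CH:7][O:2]1`. Two bonds form, C5-C4 and O2-C7. C5-N3 drops to a single bond, and C4-C7 drops to a double bond. At the transition state the reacting atoms form a ring of five atoms: N3, C5, C4, C7 and O2. In each product the varying group is still on N3, and the methyl group is still on C4.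

The (methoxycarbonyl)methyl member, `[CH2:5]=[N+:3]([O-:2])CC(=O)OC`, joins N3 to a methylene carbon that carries an ester group. The phenyl member, `[CH2:5]=[N+:3]([O-:2])c1ccccc1`, and the cyclopropyl member, `[CH2:5]=[N+:3]([O-:2])C1CC1`, place a ring carbon on N3, of a six-membered ring in the first case and of a three-membered ring in the second. The allyl member, `C=CC[N+:3](=[CH2:5])[O-:2]`, and the ethyl member, `[CH2:5]=[N+:3]([O-:2])CC`, again join N3 to a methylene carbon. That carbon carries a carbon-carbon double bond in allyl and a methyl group in ethyl. The members thus fall into two sets as drawn: a methylene carbon on N3, or a ring carbon on N3.

The forecaster reasoned that the group on N3 would act electronically through the nitrogen, and that any stabilization of the flat reactant would be lost on pyramidalization at that nitrogen. The forecaster expected that the (methoxycarbonyl)methyl group would withdraw electrons through its methylene and lower the empty orbital of the nitrone, giving the lowest barrier of the five. The forecaster judged that ethyl would come next, as the plain alkyl reference with no conjugation to lose. Allyl should sit just above ethyl, since its double bond would withdraw slightly by induction and could interact weakly with the nitrone. The forecaster thought that cyclopropyl would stand higher still, since its bent ring bonds would donate into the flat nitrone and part of that gain would be lost on pyramidalization. Phenyl was expected to conjugate with the nitrone most strongly, so the forecaster judged that reaching the transition state would cost the most for that member.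

For the calculation, the level is ωB97M-V/def2-TZVP//B3LYP-D3(BJ)/def2-SVP in the gas phase and the energies are given in electronic energy, unless something else is named; a barrier is counted from the separated molecules. On the sequence of barriers, the blind forecast that the barriers would rise in the order the (methoxycarbonyl)methyl member, the ethyl member, the allyl member, the cyclopropyl member and the phenyl member does not hold: in rising order of the barrier in electronic energy above the separated molecules at ωB97M-V/def2-TZVP//B3LYP-D3(BJ)/def2-SVP in the gas phase: the phenyl member, 13.0 kcal/mol, and the (methoxycarbonyl)methyl member, 13.3 kcal/mol, about the same; the allyl member, 15.1 kcal/mol; the ethyl member, 16.7 kcal/mol, and the cyclopropyl member, 16.9 kcal/mol, about the same. These computed barriers cover a range of 3.9 kcal/mol between the lowest and the highest value of the barrier in electronic energy above the separated molecules at ωB97M-V/def2-TZVP//B3LYP-D3(BJ)/def2-SVP in the gas phase in the series.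

The next question is the state of the saddle points. Throughout, bond orders are Wiberg bond orders in the IAO basis and charges are IAO charges, at B3LYP-D3(BJ)/def2-SVP. The transition state is early in all five members. How far have C5-C4 and O2-C7 come on average? The two forming bonds have made 31% of their change in bond order on average at the transition state of the (methoxycarbonyl)methyl member, and the two forming bonds have made 29% of their change in bond order on average at the transition state of the phenyl member. Likewise, the two forming bonds have made 33% of their change in bond order on average at the transition state of the cyclopropyl member; the two forming bonds have made 31% of their change in bond order on average at the transition state of the allyl member; the two forming bonds have made 32% of their change in bond order on average at the transition state of the ethyl member.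

How evenly do the two new bonds change? The optimised saddle points have a synchronicity of 0.92 at the transition state of the (methoxycarbonyl)methyl member, a synchronicity of 0.89 at the transition state of the phenyl member and a synchronicity of 0.89 at the transition state of the cyclopropyl member. The two remaining members have a synchronicity of 0.92 at the transition state of the allyl member and a synchronicity of 0.92 at the transition state of the ethyl member. At the transition state of the (methoxycarbonyl)methyl member, C5-C4 and O2-C7 are about equally far along.

The charge on O2 is the next contrast between the members. The saddle points carry -0.42 e on O2 at the transition state of the (methoxycarbonyl)methyl member, -0.44 e on O2 at the transition state of the phenyl member and -0.43 e on O2 at the transition state of the cyclopropyl member. The two remaining members carry -0.43 e on O2 at the transition state of the allyl member and -0.43 e on O2 at the transition state of the ethyl member.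

Now the reaction energies. As computed, in rising order of the reaction energy in electronic energy between the separate, relaxed molecules of the two sides at ωB97M-V/def2-TZVP//B3LYP-D3(BJ)/def2-SVP in the gas phase: the (methoxycarbonyl)methyl member, -51.3 kcal/mol, and the phenyl member, -51.2 kcal/mol, about the same; the allyl member, -48.8 kcal/mol, and the cyclopropyl member, -48.4 kcal/mol, and the ethyl member, -48.0 kcal/mol, about the same. Does the reaction energy go along with the barrier here?

Among the five members, in every pair that differs in both, the lower barrier in electronic energy above the separated molecules at ωB97M-V/def2-TZVP//B3LYP-D3(BJ)/def2-SVP in the gas phase goes with the lower reaction energy between the separate, relaxed molecules of the two sides; in two further pairs the barrier differs though the reaction energy does not.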